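I start from the drawing: `CC(=O)c1ccc([C:5](=[O:9])[CH:2]=[C:6]=[O:7])cc1.C[C:1]#[CH:8]>>CC(=O)c1ccc(-[c:5]2[o:9][c:1](C)[cH:8][c:6](=[O:7])[cH:2]2)cc1`. The forecaster judged the central ketene carbon C6 to be strongly electrophilic at first sight. The forecaster reasoned that O7 beside it and the conjugated ketone would draw electron density away from that carbon. It reasoned that the para acetyl group would pull still more electron density out of the chain.

I fix the frame before going on. As drawn, from left to right, this step is a [4+2] cycloaddition of an alpha-oxoketene with an alkyne to a 4H-pyran-4-one. Partner A is `CC(=O)c1ccc([C:5](=[O:9])[CH:2]=[C:6]=[O:7])cc1`, which bears C2, C5, C6, O7 and O9, and partner B is `[CH:8]#[C:1]C`, which bears C1 and C8.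

Now I read the drawing for myself. O9 is the ketone oxygen on C5. C5 is joined to C2, and C2 is joined to the ketene carbon C6, which carries O7. C1 bears the methyl group and C8 bears a hydrogen. Two bonds form: O9-C1 and C6-C8. The product ring has six atoms: one oxygen and five carbons. O7 stays outside that ring, as a carbonyl oxygen. The acetyl group plays no part in the drawn bond changes.

Back to the forecaster. The forecaster reasoned that partner B would be the nucleophile of the pair. It expected C8 to be the more nucleophilic end. It reasoned that the methyl group on C1 would stabilise positive character as O9 closed in. The forecaster concluded that C6-C8 would lead and that O9-C1 would lag. The forecaster expected C6-C8 to be the shorter contact at the transition state and O9-C1 to be still long. The forecaster argued that an alkyne would be a poorer partner than an alkene because its in-plane pi bond would be stiff. It expected that stiffness to keep the barrier up despite the activated ketene. The forecaster judged both new bonds to be partial at the transition state, and it judged the transition state to be central.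

I leave the forecast there and open the calculation. The level is ωB97M-V/def2-TZVP//B3LYP-D3(BJ)/def2-SVP in the gas phase and the energies are given in electronic energy, unless something else is named; a barrier is counted from the complex of the two partners.

I start with the carbon-carbon contact. The optimised structure has C6-C8 at 1.98 Å at the transition state. The forecast of 2.05 Å for C6-C8 is 0.07 Å longer than the calculated value and counts as a hit.

Next comes the carbon-oxygen contact, and the same structure has O9-C1 at 2.35 Å. The forecast of 2.45 Å for O9-C1 is 0.10 Å longer than the calculated value and counts as a hit. For comparison, the closed ring has C6-C8 at 1.47 Å at the product end of the path and O9-C1 at 1.36 Å.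

How far has each new bond come at the saddle point? Bond orders are Wiberg bond orders in the IAO basis and charges are IAO charges, at B3LYP-D3(BJ)/def2-SVP. I note a bond order of 0.40 for C6-C8 at the transition state and a bond order of 0.11 for O9-C1. Among the older bonds I note a bond order of 2.44 for C1-C8, a bond order of 1.60 for O9-C5 and a bond order of 1.42 for C2-C6. I convert the new bonds to progress. C6-C8 stands at 37% of its change in bond order, and O9-C1 stands at 11% of its change in bond order. The two forming bonds have made 24% of their change in bond order on average. The blind forecast that the transition state would be central does not hold: the transition state is early. I also note a synchronicity of 0.45 at the transition state. The path runs in one stage.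

Which way does the charge go? I compare the frontier orbitals of the pair. The gap from the HOMO of partner B to the LUMO of partner A at B3LYP-D3(BJ)/def2-SVP, 4.8 eV, is smaller than the gap from the HOMO of partner A to the LUMO of partner B at B3LYP-D3(BJ)/def2-SVP, 8.5 eV. At the saddle point, partner B has given up 0.23 e of charge at the transition state, and partner A has taken up 0.23 e of charge at the transition state.

Now I want the cost of reaching that geometry. Partner A pays an electronic distortion energy of partner A of 19.2 kcal/mol at B3LYP-D3(BJ)/def2-SVP in the gas phase. Partner B pays an electronic distortion energy of partner B of 8.9 kcal/mol at B3LYP-D3(BJ)/def2-SVP in the gas phase. Against these stands an electronic interaction energy of -16.2 kcal/mol between the two distorted partners at the transition state at B3LYP-D3(BJ)/def2-SVP in the gas phase.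

I look at the whole step next. Its two ends are separated by a -53.7 kcal/mol reaction energy in electronic energy between the minima at the two ends of the path at ωB97M-V/def2-TZVP//B3LYP-D3(BJ)/def2-SVP in the gas phase.

One question remains: how high is the climb? The calculation gives a barrier of 23.5 kcal/mol in electronic energy above the complex of the two partners at ωB97M-V/def2-TZVP//B3LYP-D3(BJ)/def2-SVP in the gas phase. The blind forecast of 27.0 kcal/mol for the barrier in electronic energy above the complex of the two partners at ωB97M-V/def2-TZVP//B3LYP-D3(BJ)/def2-SVP in the gas phase lies 3.5 kcal/mol over the calculated value.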